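`C[N:3]=[O:7].N[NH:6][CH3:9]`

Bonds to make: N3-H9 and O7-H6. Bonds to break: C9-H9 and N6-H6. Two hydrogens change owner in this step. H9 goes from the methyl carbon C9 of `N[NH:6][CH3:9]` to N3 of `C[N:3]=[O:7]`, and H6 goes from N6 of the same molecule to O7. Among the heavy atoms, C9-N6 rises to a double bond and N3-O7 drops to a single bond. The products are `C[NH:3][OH:7]` and `N[N:6]=[CH2:9]`. Checking them atom by atom: N3 ends up carrying its methyl group, the former H9 and O7; O7 carries N3 and the former H6; C9 keeps two hydrogens; N6 keeps its amino group. At the saddle point the reacting atoms N3, O7, H6, N6, C9 and H9 form a ring of six atoms.

The saddle point and the minima on both sides were optimised at B3LYP-D3(BJ)/def2-SVP. Every other level here is a single point on those geometries, so the structures stay as they are throughout these notes.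

Open questions for later: how far does the barrier of this step differ from level to level, and which way does each shift go? What does the dispersion term contribute on its own? Does the reaction energy differ by the same amount?

Bookkeeping: what follows is electronic energy at B3LYP-D3(BJ)/def2-SVP in the gas phase wherever nothing else is named, with each barrier counted from the separated molecules.

Shifts come ahead of the barriers in these notes. Take the dispersion term by itself: at B3LYP-D3(BJ)/def2-SVP, in electronic energy, the D3(BJ) dispersion term lowers the barrier, counted from the separated molecules, by 4.6 kcal/mol. Now the two remaining levels, each taken from the geometry's own level. For the next one, going from B3LYP-D3(BJ)/def2-SVP to M06-2X/def2-TZVP//B3LYP-D3(BJ)/def2-SVP, in electronic energy in the gas phase, raises the barrier, counted from the separated molecules, by 13.5 kcal/mol. And for the other, going from B3LYP-D3(BJ)/def2-SVP to ωB97M-V/def2-TZVP//B3LYP-D3(BJ)/def2-SVP, in electronic energy in the gas phase, raises the barrier, counted from the separated molecules, by 14.3 kcal/mol.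

How high is the barrier itself at each level, in the same order? The geometry's own level has a barrier in electronic energy above the separated molecules at B3LYP-D3(BJ)/def2-SVP in the gas phase that comes to 16.9 kcal/mol. Next in line stands a barrier in electronic energy above the separated molecules at B3LYP/def2-SVP//B3LYP-D3(BJ)/def2-SVP in the gas phase that comes to 21.5 kcal/mol. Then comes a barrier in electronic energy above the separated molecules at M06-2X/def2-TZVP//B3LYP-D3(BJ)/def2-SVP in the gas phase that comes to 30.4 kcal/mol. The list closes with a barrier in electronic energy above the separated molecules at ωB97M-V/def2-TZVP//B3LYP-D3(BJ)/def2-SVP in the gas phase that comes to 31.2 kcal/mol.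

Now the reaction energies, in the same order of levels. For `CN=O` and `CNN` going over to `CNO` and `C=NN`, the calculation arrives at a reaction energy of -12.0 kcal/mol in electronic energy between the separate, relaxed molecules of the two sides at B3LYP-D3(BJ)/def2-SVP in the gas phase. Next stands a reaction energy of -12.1 kcal/mol in electronic energy between the separate, relaxed molecules of the two sides at B3LYP/def2-SVP//B3LYP-D3(BJ)/def2-SVP in the gas phase. Then comes a reaction energy of -12.5 kcal/mol in electronic energy between the separate, relaxed molecules of the two sides at M06-2X/def2-TZVP//B3LYP-D3(BJ)/def2-SVP in the gas phase. The notes end on a reaction energy of -10.9 kcal/mol in electronic energy between the separate, relaxed molecules of the two sides at ωB97M-V/def2-TZVP//B3LYP-D3(BJ)/def2-SVP in the gas phase.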